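`[H]/N=[CH:1]/[NH:3][C:7](=O)[C:5](=C)C`

What are the two channels open to this reactant, and what separates their transition states?

Let us draw it before anything else: `[H]/N=[CH:1]/[NH:3]C(=O)C(=C)C`. Both channels have this one reactant. Read along the chain. C1 carries H1 and a double bond to a terminal nitrogen. N3 carries H3 and joins C1 to a carbonyl carbon. That carbonyl carbon is bonded in turn to a carbon bearing a methylene group and a methyl group. What differs between the channels is which bonds give way.

Channel 2 concerns the two hydrogens: `[H]/N=[CH:1]/[NH:3]C(=O)C(=C)C>>C=C(C)C(=O)[N:3]=[C:1]=N.[H][H]`. Here C1-H1 breaks, N3-H3 breaks, H3-H1 forms, and N3-C1 rises to a double bond. The products are `C=C(C)C(=O)N=C=N` and a molecule of hydrogen, `[H][H]`.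

Channel 1 keeps both of those hydrogens where they are drawn and concerns the heavy atoms, with the carbonyl carbon now labelled C7 and its neighbour C5: `[H]/N=[CH:1]/[NH:3][C:7](=O)[C:5](=C)C>>[H]/N=[CH:1]/[C:5](=C)C.O=[C:7]=[NH:3]`. Here C7-C5 breaks, N3-C1 breaks, C5-C1 forms, and N3-C7 rises to a double bond. The products are `[H]/N=C/C(=C)C` and `N=C=O`.

Each channel breaks two bonds and forms one, and one other bond rises to a double bond. In each channel the reacting atoms form a ring of four atoms at the transition state: N3, C1, H1 and H3 in channel 2, and N3, C1, C5 and C7 in channel 1.

Three questions remain open. How far has each changing bond come at each saddle point? How high is each barrier? What distinguishes the two transition states?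

Take the bonds. By bond order is meant the Wiberg bond order in the IAO basis, by charge the IAO charge, at B3LYP-D3(BJ)/def2-SVP on the data set's geometries. Look at the ring of channel 2: H3-H1 stands at 35% of its change in bond order at the transition state of channel 2, C1-H1 stands at 59% of its change in bond order, and N3-H3 stands at 62% of its change in bond order. Now the ring of channel 1: C5-C1 stands at 51% of its change in bond order at the transition state of channel 1, C7-C5 stands at 28% of its change in bond order, and N3-C1 stands at 72% of its change in bond order.

Next comes the question of height. Energies are given in electronic energy at B3LYP-D3/TZVP in the gas phase, unless something else is named, and a barrier is counted from the reactant as the data set optimised it on its own. The energies are the RGD1 data set's own, at B3LYP-D3/TZVP; the set assigned each saddle point to its reaction with a trained classifier and reports no path followed from any of them at a DFT level; bond orders and charges are ours, at B3LYP-D3(BJ)/def2-SVP on the data set's geometries. Now set the two barriers side by side: from channel 1 to channel 2 the barrier in electronic energy at B3LYP-D3/TZVP in the gas phase (above the reactant as the data set optimised it on its own) goes up by 10.6 kcal/mol, from 87.5 kcal/mol to 98.1 kcal/mol. Channel 1 has the lower barrier of the two channels told here. And the products on each side? The reaction energy in electronic energy at B3LYP-D3/TZVP in the gas phase (between the molecules of the two sides, each as the data set optimised it on its own) on channel 2, 31.1 kcal/mol, is higher than that on channel 1, 12.4 kcal/mol.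

Now the saddle points themselves, one question at a time. Where does each stand between reactant and products? The transition state is central in both channels. Which bonds have come furthest in channel 2? At the transition state of channel 2, H3-H1 is less advanced than C1-H1, and at the transition state of channel 2, N3-H3 is further along than H3-H1. And the two bonds that break there? At the transition state of channel 2, N3-H3 and C1-H1 are about equally far along. What of the ring in channel 1? At the transition state of channel 1, C7-C5 is less advanced than C5-C1, and N3-C1 is further along than C7-C5 at the transition state of channel 1.

Charges come next. C1 belongs to both rings, and the calculation has 0.32 e on C1 at the transition state of channel 2 beside 0.15 e on C1 at the transition state of channel 1. N3 belongs to both rings too: the charge on N3 at the transition state of channel 1, -0.55 e, is more negative than that at the transition state of channel 2, -0.40 e.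

Does the barrier go along with the charge on N3 here?

In this pair the lower barrier in electronic energy at B3LYP-D3/TZVP in the gas phase goes with the more negative charge on N3 at the transition state.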